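The bonds to make in `COC(=O)[CH:3]=[N+:6]=[N-:9].CC[C:4](C)=[S:2]>>CC[C@:4]1(C)[N:9]=[N:6][C@@H:3](C(=O)OC)[S:2]1` are C3-S2 and N9-C4.

The step drawn here, read from left to right, is a 1,3-dipolar cycloaddition of a diazo compound to a thiocarbonyl group.

No bond breaks outright: C3-N6 drops to a single bond, and S2-C4 drops to a single bond. On the left stands methyl diazoacetate. Its C3 carries one hydrogen and the methyl ester group and is double-bonded to N6, which is double-bonded in turn to the terminal N9, with a formal plus on N6 and a formal minus on N9. Its partner is a thiocarbonyl compound: C4 bears an ethyl group and a methyl group and is double-bonded to S2. On the right stands a single molecule with a ring of five atoms, running C3, S2, C4, N9, N6 and back to C3. N6 and N9 share a double bond there and carry no formal charge. C3 has four different neighbours in the product: hydrogen, the ester carbon, S2 and N6. C4 has four as well: S2, N9, the ethyl group and the methyl group. The product is drawn with a defined configuration at both of these centres.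

Reaction energies are differences between the separate, relaxed molecules of the two sides; both levels are run on one set of geometries, from B3LYP-D3(BJ)/def2-SVP; the comparison is of electronic energies in the gas phase.

At M06-2X/def2-TZVP this step's reaction energy is -25.4 kcal/mol; at ωB97M-V/def2-TZVP it is -29.0 kcal/mol: a shift of -3.6 kcal/mol.

In this class, with 71 steps counted, shifts run from -4.0 kcal/mol to -2.6 kcal/mol in eight cases of ten, with a median of -3.3 kcal/mol; among those counted, this step lies inside that span.

As to a further step of the class, its reaction energy at M06-2X/def2-TZVP less 3.3 kcal/mol stands for the one at ωB97M-V/def2-TZVP, give or take 0.7 kcal/mol, that span's farthest reach from its median; what the margin covers is the shift's spread among the counted steps, not the error of either level.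

Applied to this step, the rule turns -25.4 kcal/mol into -28.7 kcal/mol (less 3.3 kcal/mol); at ωB97M-V/def2-TZVP the calculation gives -29.0 kcal/mol, 0.3 kcal/mol away, inside the margin.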